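In `C[N:8](C)[C:2](C)(C)[NH:3][CH3:4]>>C[C:2](C)=[NH:3].C[N:8](C)[CH3:4]` the bonds to make and break are these: C4-N8 is made, C4-N3 and N8-C2 are broken. A carbon-nitrogen bond forms, two carbon-nitrogen bonds break and a carbon-nitrogen single bond becomes a double bond: this step and the other members of its class, steps that start from one molecule, taken from a public data set and computed anew, share this pattern of bonds. For the class it counts which bonds change and which of them share an atom, nothing else in the molecule; no member has more than 10 non-hydrogen atoms. The reactant `[CH3:4][NH:3][C:2](C)(C)[N:8](C)C` is one open-chain molecule with two nitrogens on a single carbon. That carbon is C2, and its other two substituents are methyl groups. N8 is a tertiary amine nitrogen: besides C2 it carries two methyl groups, neither of them a reacting atom. N3 is a secondary amine nitrogen: it carries C2, the methyl carbon C4 and one hydrogen. Nothing in the drawing carries a formal charge. At the saddle point the reacting atoms C4, N8, C2 and N3 form a ring of four atoms. The one molecule ends as two. One is the imine `C[C:2](C)=[NH:3]`: C2-N3 rises to a double bond, C2 bears its two methyl groups and N3 bears its hydrogen alone. The other is trimethylamine `C[N:8](C)[CH3:4]`: N8 bears three methyl groups, with C4 now among them. Gas phase, electronic energies, barriers from the minimum at the reactant end of the path; the geometries come from B3LYP-D3(BJ)/def2-SVP. At M06-2X/def2-TZVP this step's barrier is 89.3 kcal/mol, at ωB97M-V/def2-TZVP 87.7 kcal/mol: a move by -1.6 kcal/mol. Over 162 steps of the class, computed alike, that change has a median of -1.2 kcal/mol; its middle eight tenths run from -1.9 kcal/mol to -0.5 kcal/mol: this step lies inside that span. Take the barrier at M06-2X/def2-TZVP of a next step computed alike and add the median of its class; the barrier at ωB97M-V/def2-TZVP should lie within 0.7 kcal/mol of that: it held in eight of ten or more of these steps. Taken as it is, this step's barrier at M06-2X/def2-TZVP misses the one at ωB97M-V/def2-TZVP by 1.6 kcal/mol; the class's median added gives a sum of 88.1 kcal/mol, 0.4 kcal/mol away: within the allowance. This step is itself among the 162 steps counted.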